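What has to be made and broken in `CCC(=O)[N-:9][N+:4](C)=[CH2:7].Cl[C:8]#[CH:6]>>CCC(=O)[N:9]1[N:4](C)[CH2:7][C:8](Cl)=[CH:6]1`, and what stands at each reacting atom?

The bonds to make are C7-C8 and N9-C6. No bond is lost outright: C7-N4 drops to a single bond, and C8-C6, a triple bond on the left, is a double bond on the right. As drawn, from left to right, this step is a 1,3-dipolar cycloaddition of an azomethine imine to an alkyne.

The left side holds two molecules. One is an open chain with a methylene end, C7, joined by a double bond to N4. N4 bears a methyl group and a formal positive charge, and a single bond joins it to N9. N9 bears a formal negative charge and a propanoyl group, attached through the carbonyl carbon. The other molecule is chloroacetylene, with the chlorine on C8 and a hydrogen on C6.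

The right side is one molecule with no formal charges. It contains a five-membered ring with two neighbouring nitrogens. In that ring, the methylene C7 stands between N4 and C8, and C6 stands between C8 and N9. N9 is now an amide nitrogen.

A reaction energy is the difference between the separate, relaxed molecules of the two sides; both levels are run on one set of geometries, from B3LYP-D3(BJ)/def2-SVP; the comparison is of electronic energies in the gas phase. This step's reaction energy is -65.2 kcal/mol at M06-2X/def2-TZVP and -68.5 kcal/mol at ωB97M-V/def2-TZVP, a shift of -3.3 kcal/mol. In this class, with 137 steps counted, the same change of level shifts the reaction energy by -3.2 kcal/mol in the median, by -4.0 kcal/mol to -2.5 kcal/mol in eight of ten; among those counted, this step lies inside that span. Given a further step of the class, the estimate of the reaction energy at ωB97M-V/def2-TZVP is the value at M06-2X/def2-TZVP less 3.2 kcal/mol, give or take 0.8 kcal/mol, that span's farthest reach from its median; it is the shift's spread that the margin measures: how near either level comes to the true value is another matter. Applied to this step, the rule turns -65.2 kcal/mol into -68.4 kcal/mol (less 3.2 kcal/mol), where ωB97M-V/def2-TZVP gives -68.5 kcal/mol; the difference, 0.1 kcal/mol, is inside the margin.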